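Two groups flank the reacting atoms in `CS[C:4](=[S:3])[O:6][CH2:9][CH2:1]c1ccc(C)cc1>>CS[C:4]([SH:3])=[O:6].Cc1ccc([CH:1]=[CH2:9])cc1`: a methylsulfanyl group on C4 and, on C1, a phenyl ring that carries a methyl group para to C1. As drawn, from left to right, this step is a Chugaev elimination. The reactant, `CS[C:4](=[S:3])[O:6][CH2:9][CH2:1]c1ccc(C)cc1`, is a xanthate ester. Its C4 bears three atoms: the thione sulfur S3 by a double bond, and the sulfur of the methylsulfanyl group and the ester oxygen O6 by single bonds. O6 is bonded to the methylene carbon C9, which bears two hydrogens. C9 is bonded in turn to the benzylic methylene carbon C1, which holds H1, one further hydrogen and the ring. The chain of S3, C4, O6, C9, C1 and H1 thus joins the thione sulfur to a hydrogen on the carbon next but one from O6. At the saddle point these reacting atoms form a ring of six atoms. Three changes belong to the thiocarbonyl end: H1-S3 forms, C4-S3 drops to a single bond, and O6-C4 rises to a double bond. The result is `CS[C:4](=[O:6])[SH:3]`, a carbonyl compound in which S3 now bears the former H1 and C4 keeps the methylsulfanyl group. Three changes belong to the carbon end: H1-C1 breaks, C9-O6 breaks, and C1-C9 rises to a double bond. That gives `[CH2:9]=[CH:1]c1ccc(C)cc1`, para-methylstyrene, with its new double bond between C1 and C9 and the ring on C1. The ring and its methyl group carry no bond that changes. Geometries from B3LYP-D3(BJ)/def2-SVP; on them electronic energies in the gas phase, barriers from the reactant at its lowest located minimum. 38.6 kcal/mol at B3LYP/def2-SVP, 38.0 kcal/mol at B3LYP-D3(BJ)/def2-SVP: this step's barrier moves by -0.6 kcal/mol between the two. Over 94 steps of the class, computed alike, that change has a median of -0.5 kcal/mol; its middle eight tenths run from -1.6 kcal/mol to +0.8 kcal/mol: this step lies inside that span. A small median move, -0.5 kcal/mol: what counts on a next step of this class computed alike is the allowance, 1.3 kcal/mol around the barrier at B3LYP/def2-SVP with the median added: it held in eight of ten or more of these steps. For this step too the sum came within the allowance: 38.1 kcal/mol, 0.1 kcal/mol from its barrier at B3LYP-D3(BJ)/def2-SVP; with nothing added the two barriers lie 0.6 kcal/mol apart; this step is itself among the 94 steps counted.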